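Which groups sit on the reacting atoms in `COC(=O)[CH:3]=[N+:5]=[N-:4].CC[CH:9]=[S:8]>>CC[C@H:9]1[N:4]=[N:5][C@H:3](C(=O)OC)[S:8]1`? As drawn, from left to right, this step is a 1,3-dipolar cycloaddition of a diazo compound to a thiocarbonyl group.

In the diazo compound `COC(=O)[CH:3]=[N+:5]=[N-:4]`, C3 carries one hydrogen and a methyl ester group and is double-bonded to N5, which bears the formal positive charge, while the terminal N4 bears the formal negative charge. In the thiocarbonyl partner `CC[CH:9]=[S:8]`, C9 carries one hydrogen and an ethyl group and is double-bonded to S8.

Which bonds change, and between which atoms? Two bonds form: C3-S8 joins the ester-bearing carbon to the sulfur, and N4-C9 joins the terminal nitrogen to the thiocarbonyl carbon. C3-N5 drops to a single bond, and S8-C9 drops to a single bond.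

What is new in the product? `CC[C@H:9]1[N:4]=[N:5][C@H:3](C(=O)OC)[S:8]1` is a five-membered ring of C3, S8, C9, N4 and N5, and it has no formal charges. C3 and C9 are now stereocentres, with the ester group and a hydrogen on C3, and the ethyl group and a hydrogen on C9.

Measured from the separated molecules, the two barriers share one level, B3LYP-D3(BJ)/def2-SVP in the gas phase, which also gave geometries and harmonic frequencies; in this class two molecules meet at the saddle point.

No vibration is ever at rest; what all of them keep at absolute zero is the zero-point energy, and its change enters the barrier.

The electronic barrier of this step, 4.9 kcal/mol, becomes 6.1 kcal/mol with zero-point energy: the correction amounts to +1.2 kcal/mol.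

Four in five of 44 counted steps of the class show a correction from +1.0 kcal/mol to +1.8 kcal/mol, median +1.4 kcal/mol; this step's correction lies inside that range.

An estimate for a further step of the class: its electronic barrier and 1.4 kcal/mol on top, give or take 0.4 kcal/mol; at least four counted steps in five bear that out.

Applied here the rule yields 6.3 kcal/mol, the calculation 6.1 kcal/mol; that leaves 0.2 kcal/mol, which is inside the margin.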